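What happens to the bonds between the labelled atoms in `CSc1ccc([N:6]=[N+:7]=[N-:9])cc1.O=C[CH:4]=[CH2:3]>>CSc1ccc([N:6]2[N:7]=[N:9][CH2:3][C@@H:4]2C=O)cc1`?

At the saddle point the reacting atoms N6, N7, N9, C3 and C4 form a ring of five atoms, and every bond that changes lies in that ring. As drawn, from left to right, this step is a 1,3-dipolar cycloaddition of an azide to an alkene.

The azide is `CSc1ccc([N:6]=[N+:7]=[N-:9])cc1`: a benzene ring carries a methylthio group and, para to it, a chain of three nitrogens. N6 is bonded to a ring carbon and doubly bonded to N7, N7 is doubly bonded to N9, and as drawn N7 bears a formal positive charge and N9 a formal negative one. N9 is the terminal atom of the chain and bears no substituent. The alkene is `O=C[CH:4]=[CH2:3]`, an unsaturated aldehyde of three carbons. C3 is its terminal methylene carbon, with two hydrogens; C4 is doubly bonded to C3 and bears one hydrogen and the formyl group.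

Two bonds form, and each joins an end of the azide chain to a carbon of the alkene. N6-C4 forms between the nitrogen with the aryl group and the carbon with the formyl group. N9-C3 forms between the terminal nitrogen and the methylene carbon. C4-C3 drops to a single bond. N6-N7 drops to a single bond. The link between N7 and N9 is drawn as a double bond on both sides of the arrow, and the formal charges on these two atoms are absent from the product as drawn. The methylthio group, the benzene ring and the carbon-oxygen double bond stand unchanged as drawn.

What is new in the product `CSc1ccc([N:6]2[N:7]=[N:9][CH2:3][C@@H:4]2C=O)cc1` is a five-membered ring of three nitrogens and two carbons; N6 bears the aryl group in that ring, and C4, a stereocentre as drawn, bears the formyl group and one hydrogen.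

Both barriers count from the separated molecules, at B3LYP-D3(BJ)/def2-SVP in the gas phase, with geometries and harmonic frequencies of that level; in this class two molecules meet at the saddle point. Zero-point energy is what a molecule's vibrations keep at absolute zero; a barrier takes in its change from starting point to saddle point. The barrier goes from 11.1 kcal/mol in electronic energy to 12.2 kcal/mol with zero-point energy: by +1.1 kcal/mol. Over 470 counted reactions of the class: a median of +1.1 kcal/mol, +0.9 kcal/mol to +1.4 kcal/mol for four in five. Adding 1.1 kcal/mol to the electronic barrier of each of these reactions gave the one with zero-point energy to within 0.3 kcal/mol in at least four cases in five: the margin to keep. For this reaction the sum is 12.2 kcal/mol, the computed barrier 12.2 kcal/mol: a gap of 0.0 kcal/mol, inside the margin.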